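At the reactant end of the path every bond is still as drawn, and for now the drawing is all that can be trusted: `CC[C:3]#[N+:9][CH2-:4].CCN(C)[C:8]#[N:2]>>CCN(C)[C:8]1=[N:2][CH2:4][N:9]=[C:3]1CC`.

As drawn, from left to right, this step is a 1,3-dipolar cycloaddition of a nitrile ylide to a nitrile.

Read the left side atom by atom. C3 carries an ethyl group and is joined by a triple bond to N9, which bears a formal positive charge. N9 is joined in turn to C4, a methylene carbon with a formal negative charge. In the second molecule, C8 carries a nitrogen with an ethyl and a methyl group, and a triple bond joins C8 to N2.

The right side is a five-membered ring of three carbons and two nitrogens, and no formal charge remains on it. Walk round that ring by its labels: C8 is double-bonded to N2, N2 is joined to C4, C4 to N9, N9 is double-bonded to C3, and C3 is joined to C8. The ethyl group stays on C3, and the nitrogen with its ethyl and methyl groups stays on C8.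

Two bonds form, C3-C8 and C4-N2. Each end of the first molecule must find a new neighbour in the second: C3 at C8, and C4 at N2. N9 takes on no new neighbour. C8-N2 is drawn triple on the left and double on the right.

Nothing beyond the drawing can be taken on trust without its terms. Barriers are counted from the complex of the two partners; unless something else is named they are given in electronic energy, in the gas phase, at B3LYP-D3(BJ)/def2-SVP. By bond order is meant the Wiberg bond order in the IAO basis, by charge the IAO charge.

How far is C3 from C8, and C4 from N2? 1% into the stretch of the path in which the bonds change, the electronic energy at B3LYP-D3(BJ)/def2-SVP in the gas phase stands at 9.2 kcal/mol above the complex of the two partners; C3-C8 is 2.73 Å long (bond order 0.06), C4-N2 is 2.76 Å long (0.05).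

Where does the transition state lie? The transition state lies at 35% of the stretch of the path in which the bonds change.

How high is that saddle point? The calculation puts the climb to it at a 13.3 kcal/mol barrier in electronic energy above the complex of the two partners at B3LYP-D3(BJ)/def2-SVP in the gas phase, beside a 13.1 kcal/mol barrier in electronic energy above the complex of the two partners at ωB97M-V/def2-TZVP//B3LYP-D3(BJ)/def2-SVP in the gas phase.

And how far have the two forming bonds come there? The two forming bonds have made 21% of their change in bond order at the transition state, on average: by that measure (under 40% early, over 60% late) it is early; where it lies on the way, in per cent of the stretch, is another measure.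

Further along the path, how long are C3-C8 and C4-N2? 76% into the stretch of the path in which the bonds change, the electronic energy at B3LYP-D3(BJ)/def2-SVP in the gas phase stands at 19.8 kcal/mol below the complex of the two partners; C3-C8 is 1.95 Å long (bond order 0.73), C4-N2 is 1.69 Å long (0.86).

The point at 76% of that stretch is not the path's end: its energy stands 41.2 kcal/mol above the minimum at the product end of the path. The calculation gives a reaction energy of -61.0 kcal/mol in electronic energy between the minima at the two ends of the path at B3LYP-D3(BJ)/def2-SVP in the gas phase.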